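`COc1ccc[c:7]([N+:4]#[C-:1])c1`

Two bonds are at stake, C7-N4 and C7-C1, in `COc1ccc[c:7]([N+:4]#[C-:1])c1>>COc1ccc[c:7]([C:1]#[N:4])c1`.

As drawn, from left to right, this step is a rearrangement of an isocyanide to a nitrile.

What is the reactant built on? It is a benzene ring with two substituents. The ring is six-membered and all carbon, and four of its carbons carry one hydrogen each. A fifth ring carbon bears a methoxy group, whose oxygen links the ring to a methyl group. The sixth ring carbon is C7, and it stands meta to the carbon with the methoxy group.

What does C7 hold in the reactant? Its substituent is the isocyanide group, attached through nitrogen. C7 is bonded to N4, and N4 is joined by a triple bond to C1. As drawn, N4 bears a formal positive charge and C1 a formal negative charge. C1 is the terminal atom of the group, with N4 as its one neighbour.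

Which bonds change, and how? C7-N4 breaks and C7-C1 forms, so one bond is lost and one is new, and the two share the ring atom C7. N4 and C1 are joined by a triple bond in both drawn structures. Reactant and product hold the same atoms, so the two molecules are isomers.

What is new in the product? C7 now bears C1 in place of N4, which gives a cyano group on the ring. C1 holds C7 and N4, N4 is the terminal atom, and neither carries a formal charge.

Counted from the reactant at its lowest located minimum; in this class one molecule passes through the saddle point; all at B3LYP-D3(BJ)/def2-SVP in the gas phase, the geometries and harmonic frequencies too.

Vibrations keep half a quantum each even at absolute zero: the zero-point energy; its change on the way to the saddle point goes into the barrier.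

A correction of -1.7 kcal/mol leads from 42.1 kcal/mol in electronic energy to 40.4 kcal/mol with zero-point energy.

In the 192 reactions counted for this class the median correction is -1.6 kcal/mol, four in five from -1.8 kcal/mol to -1.6 kcal/mol.

What to try on a further reaction of the class: take off 1.6 kcal/mol, allow a margin of 0.2 kcal/mol; at least four cases in five stayed inside that.

What the median correction gives here, 40.5 kcal/mol, misses the computed 40.4 kcal/mol by 0.1 kcal/mol: inside the margin.

How often such an estimate holds was counted on some computed cases of the class; for further cases it may hold less often.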